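Student: How high is the barrier when these two molecules close a ring, and what does the transition state look like?

Tutor: Let us begin where a forecaster began, with nothing but the drawn structures. The forecaster thought of a cycloaddition that would close the ring through one transition state. The forecaster reasoned that the methoxy group would push electrons into the double bond, so that the alkene should donate into the azide. It reasoned that this donation would be strongest from the methylene carbon toward the terminal nitrogen of the azide. The contact between those two atoms was therefore expected to be the tighter one at the saddle point. The other contact should stay longer in the forecaster's view, since the carbon with the methyl and methoxy groups would take on positive character. The forecaster argued that the trimethylsilyl group on the neighbouring nitrogen would also keep that end apart. On the barrier, the forecaster reasoned that the azide would have to bend and give up its linear conjugation, and that closing a ring would cost entropy. It thought that the methoxy group would ease the climb, while the substitution at the quaternary carbon was expected to take some of that back. The forecaster judged that neither new bond would be close to its final length, so it expected a saddle point midway along the path.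

Now the structures themselves. The whole change is `C[Si](C)(C)[N:2]=[N+:1]=[N-:7].CO[C:3](C)=[CH2:8]>>CO[C@:3]1(C)[N:2]([Si](C)(C)C)[N:1]=[N:7][CH2:8]1`, and partner A is `C[Si](C)(C)[N:2]=[N+:1]=[N-:7]`, which bears N1, N2 and N7, and partner B is `[CH2:8]=[C:3](C)OC`, which bears C3 and C8. Two bonds form, N2-C3 and N7-C8, and the product `CO[C@@]1(C)CN=NN1[Si](C)(C)C` holds a five-membered ring. In the calculation the path runs in one stage, and the saddle point has a single imaginary frequency of 434i cm-1.

Take the geometry next. The optimised saddle point has N2-C3 at 2.20 Å at the transition state. On this distance, the forecast of 2.40 Å for N2-C3 came out 0.20 Å too long. The other new contact is N7-C8 at 2.05 Å. The forecast of 2.05 Å for N7-C8 came out exactly right, which counts as a hit. For scale, the finished ring has N2-C3 at 1.47 Å at the product end of the path and N7-C8 at 1.47 Å.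

How far have the bonds come? A word on terms: by bond order is meant the Wiberg bond order in the IAO basis, by charge the IAO charge, at B3LYP-D3(BJ)/def2-SVP. By that measure N2-C3 stands at 31% of its change in bond order at the transition state, and N7-C8 stands at 44% of its change in bond order. The calculation also finds that on average the two forming bonds stand at 37% of their change in bond order. As to where the saddle point lies on the path, the blind forecast that the transition state would be central does not hold: the saddle point is early.

The flow of charge can be read from the orbitals and the fragments. Among the frontier orbitals, the gap from the HOMO of partner B to the LUMO of partner A at B3LYP-D3(BJ)/def2-SVP, 6.1 eV, is smaller than the gap from the HOMO of partner A to the LUMO of partner B at B3LYP-D3(BJ)/def2-SVP, 8.1 eV. At the saddle point partner A has taken up 0.13 e of charge at the transition state.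

Now the energies, and their convention comes with them: barriers are counted from the complex of the two partners; unless something else is named they are given in free energy (low modes after Grimme, 1 M), in the gas phase, at ωB97M-V/def2-TZVP//B3LYP-D3(BJ)/def2-SVP. Bending the two molecules into shape has its price, and the electronic distortion energy of partner A at B3LYP-D3(BJ)/def2-SVP in the gas phase, 28.3 kcal/mol, is larger than that of partner B, 10.7 kcal/mol. Against this stands an electronic interaction energy of -21.1 kcal/mol between the two distorted partners at the transition state at B3LYP-D3(BJ)/def2-SVP in the gas phase. The ring closure ends with a -14.5 kcal/mol reaction energy in free energy (low modes after Grimme, 1 M) between the minima at the two ends of the path at ωB97M-V/def2-TZVP//B3LYP-D3(BJ)/def2-SVP in the gas phase. Your main question was the height of the climb, and the computed answer is a 31.1 kcal/mol barrier in free energy (low modes after Grimme, 1 M) above the complex of the two partners at ωB97M-V/def2-TZVP//B3LYP-D3(BJ)/def2-SVP in the gas phase. Set against that number, the blind forecast of 26.0 kcal/mol for the barrier in free energy (low modes after Grimme, 1 M) above the complex of the two partners at ωB97M-V/def2-TZVP//B3LYP-D3(BJ)/def2-SVP in the gas phase came out 5.1 kcal/mol too low.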